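The reacting atoms carry their groups in plain view in `FC(F)(F)[C:2]#[N+:4][O-:8].C[C:9](C)=[N:7]CC#N>>C[C:9]1(C)[O:8][N:4]=[C:2](C(F)(F)F)[N:7]1CC#N`. The step drawn here, read from left to right, is a 1,3-dipolar cycloaddition of a nitrile oxide to an imine. In the nitrile oxide `[O-:8][N+:4]#[C:2]C(F)(F)F`, a trifluoromethyl group sits on C2, and C2 is joined to N4 by a triple bond. N4 bears a formal positive charge, and O8, singly bonded to N4, bears a formal negative charge. The imine `C[C:9](C)=[N:7]CC#N` has two methyl groups on C9, the carbon of the double bond N7-C9. On N7 sits a methylene group that carries the cyano group. The two new bonds on the product side are C2-N7 and O8-C9. Each one joins an end of the nitrile oxide to an end of the imine: the carbon end C2 to the nitrogen N7, and the oxygen end O8 to the carbon C9. No drawn bond is gone outright. C2-N4 is a double bond on the product side, and N7-C9 drops to a single bond. The product `C[C:9]1(C)[O:8][N:4]=[C:2](C(F)(F)F)[N:7]1CC#N` is one molecule, drawn with no formal charges, and it holds a five-membered ring made up of C9, O8, N4, C2 and N7. In that ring, C9 is the carbon that bears the two methyl groups and is bonded to both O8 and N7. In this class two molecules become one; each reaction energy is the difference between the separate, relaxed molecules of the two sides: what the product side has, less what the reactant side has; a single level serves throughout, B3LYP-D3(BJ)/def2-SVP in the gas phase, for geometries and harmonic frequencies too; 298.15 K, every species an ideal gas at 1 atm. This step has an electronic reaction energy of -45.4 kcal/mol; in free energy it stands at -25.2 kcal/mol: a correction of +20.2 kcal/mol. +17.7 kcal/mol is the entropy term by itself: two freely moving molecules have become one, which trades translation and rotation for vibration; beside the entropy term stands +2.5 kcal/mol of zero-point energy and thermal enthalpy. For the 22,021 computed steps of whatever class in which two molecules become one, the largest with 28 non-hydrogen atoms, the corrections have their median at +18.1 kcal/mol; +16.1 kcal/mol to +19.7 kcal/mol holds four in five; so a step of no known class is estimated by its electronic reaction energy plus 18.1 kcal/mol, with 2.0 kcal/mol as the margin. The margin is too narrow for some kinds of joining, though, whose correction is only about 15 kcal/mol. Set apart as this class, 74 counted steps show a median correction of +17.5 kcal/mol, with +16.3 kcal/mol to +18.8 kcal/mol for four in five; this step lies over that range. To estimate the reaction energy in free energy of a further step of this class, add 17.5 kcal/mol to its electronic reaction energy and allow 1.3 kcal/mol, that range's farthest reach from its median; both margins are on the correction between the two kinds of energy, neither on the level's own error. On this step the coarser rule gives -27.3 kcal/mol against -25.2 kcal/mol computed: 2.1 kcal/mol apart, outside the coarser rule's margin of 2.0 kcal/mol. The class's rule yields -45.4 kcal/mol plus 17.5 kcal/mol, that is -27.9 kcal/mol, and leaves 2.7 kcal/mol to the computed -25.2 kcal/mol: outside the class's margin of 1.3 kcal/mol; here the coarser rule comes nearer.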